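`C[N-:7][N+:1]#[C:4]C(F)(F)F.CC(C)(C)C[C:6]#[CH:9]`

A trifluoromethyl group sits on C4 and a methyl group on N7 of `C[N-:7][N+:1]#[C:4]C(F)(F)F`, a three-atom chain of N7, N1 and C4 in which N7 carries the formal negative charge, N1 carries the formal positive charge, and N1 is triple-bonded to C4. The other molecule, `CC(C)(C)C[C:6]#[CH:9]`, is a terminal alkyne: C9 bears one hydrogen, and C6 bears a methylene group joined to a tert-butyl group. The whole reaction as drawn is `C[N-:7][N+:1]#[C:4]C(F)(F)F.CC(C)(C)C[C:6]#[CH:9]>>CC(C)(C)C[c:6]1[n:7](C)[n:1][c:4](C(F)(F)F)[cH:9]1`. The step drawn here, read from left to right, is a 1,3-dipolar cycloaddition of a nitrile imine to an alkyne. Two bonds form between the molecules: C4-C9 forms at one end of the chain, and N7-C6 forms at the other. C4-N1 and C9-C6, each drawn as a triple bond in the reactants, stand as bonds of the ring in the product. The formal charges on N7 and N1 are gone from the product. The product, `C[n:7]1[n:1][c:4](C(F)(F)F)[cH:9][c:6]1CC(C)(C)C`, is a pyrazole: a new five-membered ring of C6, N7, N1, C4 and C9, with N7 and N1 as neighbours. In that ring N7 bears the methyl group, C4 the trifluoromethyl group, C9 its hydrogen and C6 the methylene group with its tert-butyl end, while N1 bears no substituent. On geometries from B3LYP-D3(BJ)/def2-SVP throughout: electronic energies in the gas phase, with barriers from the complex of the two partners. The barrier of this step: 12.0 kcal/mol at B3LYP-D3(BJ)/def2-SVP; 11.6 kcal/mol at B3LYP-D3(BJ)/def2-TZVP; the move, -0.4 kcal/mol. The median move among 121 steps of its class computed alike is +0.8 kcal/mol; eight of ten moves range from 0.0 kcal/mol to +1.2 kcal/mol: this step lies under the lower end of that span. On a next step computed alike the B3LYP-D3(BJ)/def2-SVP barrier and the class's median together estimate the barrier that B3LYP-D3(BJ)/def2-TZVP would give, allowance 0.8 kcal/mol: among the steps counted the allowance covered eight of ten or more. The bare distance between this step's two barriers is 0.4 kcal/mol; counting the median in, the sum is 12.8 kcal/mol, the distance 1.2 kcal/mol: outside the allowance; for this one step adding the median widens the miss. This step belongs to the 121 steps counted.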